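The first thing a forecaster would see in `COC(=O)[N-:6]/[N+:8](C)=[N:9]/C.N#CC[CH:2]=[CH2:7]>>COC(=O)[N:6]1[N:8](C)[N:9](C)[CH2:7][C@H:2]1CC#N` is a chain of three nitrogens and a terminal alkene, and it would ask how readily the ends of that chain could reach the two alkene carbons. The step drawn here, read from left to right, is a 1,3-dipolar cycloaddition of an azimine to an alkene. Partner A is `C/[N:9]=[N+:8](\C)[N-:6]C(=O)OC`, which bears N6, N8 and N9, and partner B is `[CH2:7]=[CH:2]CC#N`, which bears C2 and C7. In partner A the end atom N6 carries the ester group, the central atom N8 carries a methyl group and the other end atom N9 carries a methyl group as well. In partner B the alkene carbon C2 carries the cyanomethyl group and C7 is the methylene end. Two bonds form, N9-C7 and N6-C2, while N9-N8 drops to a single bond and C7-C2 drops to a single bond. The drawn product contains a five-membered ring of three nitrogens and two carbons.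

The forecaster judged partner B to be essentially unactivated, and it reasoned that the cyanomethyl group stood out of conjugation with the double bond. The frontier orbital gap would therefore not be small. The ester group on N6 should spread the negative charge and should make N6 a less aggressive nucleophile, which should keep the barrier from being very low. The charged dipole of partner A should keep the barrier from being high. The forecaster concluded that the barrier would lie between these limits. The two forming bonds should be unequal at the transition state. The forecaster reasoned that C7 was the open unsubstituted carbon with the largest share of the empty orbital of the alkene, so N9-C7 should be the shorter bond. The forecaster reasoned that C2 carried the substituent and was paired with the ester-bearing N6, so N6-C2 should be the longer bond. The forecaster pictured a central transition state on the strength of that barrier and of partly made bonds.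

The saddle point of the calculation has a single imaginary frequency of 375i cm-1. Along the path the bonds change in one stage. The next question is the height of that saddle point. Energies are given in electronic energy at ωB97M-V/def2-TZVP//B3LYP-D3(BJ)/def2-SVP in the gas phase, unless something else is named, and a barrier is counted from the complex of the two partners. For this step the calculation gives a 20.0 kcal/mol barrier in electronic energy above the complex of the two partners at ωB97M-V/def2-TZVP//B3LYP-D3(BJ)/def2-SVP in the gas phase. The blind forecast of 17.0 kcal/mol for the barrier in electronic energy above the complex of the two partners at ωB97M-V/def2-TZVP//B3LYP-D3(BJ)/def2-SVP in the gas phase came out 3.0 kcal/mol too low. Over the whole step comes a -34.5 kcal/mol reaction energy in electronic energy between the minima at the two ends of the path at ωB97M-V/def2-TZVP//B3LYP-D3(BJ)/def2-SVP in the gas phase. Distorting the partners has its price: the electronic distortion energy of partner B at B3LYP-D3(BJ)/def2-SVP in the gas phase, 11.8 kcal/mol, is larger than that of partner A, 10.0 kcal/mol. Against that cost stands an electronic interaction energy of -20.0 kcal/mol between the two distorted partners at the transition state at B3LYP-D3(BJ)/def2-SVP in the gas phase.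

Now the two forming bonds. In the optimised structure of the transition state one finds N9-C7 measuring 2.04 Å at the transition state. The forecast of 2.12 Å for N9-C7 came out 0.08 Å too long, which counts as a hit. The partner bond comes out with N6-C2 measuring 2.10 Å. The forecast of 2.28 Å for N6-C2 came out 0.18 Å too long. The product supplies the reference, with N9-C7 measuring 1.45 Å at the product end of the path and N6-C2 measuring 1.47 Å.

The bond orders are of Wiberg's kind, in the IAO basis and the charges are IAO charges, at B3LYP-D3(BJ)/def2-SVP. Charge passes between the two molecules on the way to the saddle point: partner B has given up 0.04 e of charge at the transition state, and partner A has taken up 0.04 e of charge at the transition state. At C2 the path runs from C2 with a charge of -0.13 e at the reactant end of the path to C2 with a charge of -0.08 e at the transition state. At C7 the same comparison gives C7 with a charge of -0.27 e at the reactant end of the path and C7 with a charge of -0.28 e at the transition state.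

How far have the bonds come? The forming bonds show an N9-C7 bond order of 0.46 and an N6-C2 bond order of 0.38. The bonds drawn double in the reactants show an N9-N8 bond order of 1.31 and a C7-C2 bond order of 1.44. N9-C7 has made 45% of its change in bond order, and N6-C2 has made 39% of its change in bond order. The two forming bonds have made 42% of their change in bond order on average, with a synchronicity of 0.93 at the transition state. The blind forecast that the transition state would be central holds: the saddle point is central.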